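Let us start with what the forecaster has on the board and what it lacks. It has the two drawn molecules, the drawn product, the list of bonds that change, and the question. It has no energy, no length, no charge from any calculation. We write the reaction out as `C[C:9](C)=[CH:5]N.N[CH:6]=[O:4]>>C[C:9]1(C)[O:4][C@H:6](N)[C@@H:5]1N`, and we fix the names at once: partner A is `C[C:9](C)=[CH:5]N`, which bears C5 and C9, and partner B is `N[CH:6]=[O:4]`, which bears O4 and C6.

From the drawing alone we read the following. C5 bears an amino group and is doubly bonded to C9, which bears two methyl groups. C6 bears the other amino group and is doubly bonded to O4. In the product C5-C6 forms and C9-O4 forms, so a ring of four atoms closes, with three carbons and one oxygen. The double bond C9-C5 drops to a single bond, and C6-O4 drops to a single bond as well.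

Now the forecaster's reasoning. The forecaster reasoned that a thermal, face-to-face closure of two double bonds into so small a ring should be electronically unfavourable. It reasoned that only a strong polarisation could ease such a closure. The forecaster judged that the polarisation should help little here, since the amino group on C5 would push density toward C9. It thought that O4 would likewise be enriched by its own nitrogen, so that C9 and O4 would be a mismatched pair. The forecaster argued that the two methyl groups on C9 would further hamper the approach of O4. It concluded that no cheap route through separated charges should be open, and that the barrier should lie where closures of this forbidden type lie, somewhat eased by the substituents. On the geometry, the forecaster expected C5-C6 to be the tighter contact at the saddle point, and it expected C9-O4 to be the more stretched one. The forecaster reasoned that a costly climb to a small ring should put the saddle point about midway along the path.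

We turn to the calculation, geometry before energy. In the optimised saddle point the reacting atoms form a ring of four atoms, and the path has a single stage. The carbon-carbon contact comes out as C5-C6 at 1.90 Å at the transition state. The forecast of 2.05 Å for C5-C6 came out 0.15 Å too long, which counts as a hit. For the carbon-oxygen contact the optimised structure has C9-O4 at 2.08 Å. On this second distance, the forecast of 2.20 Å for C9-O4 came out 0.12 Å too long, which counts as a hit.

How far along are the bonds at that point? We need a convention here: the bond orders are of Wiberg's kind, in the IAO basis and the charges are IAO charges, at B3LYP-D3(BJ)/def2-SVP. In that measure, C5-C6 stands at 52% of its change in bond order at the transition state, and C9-O4 stands at 29% of its change in bond order. We also note that on average the two forming bonds stand at 41% of their change in bond order. As to where the saddle point sits on the path, the blind forecast that the transition state would be central holds: the transition state is central.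

We also look at how charge moves between the two molecules: partner A has given up 0.24 e of charge at the transition state. On the methyl-bearing carbon we find -0.05 e on C9 at the reactant end of the path and 0.26 e on C9 at the transition state. On the oxygen we find -0.47 e on O4 at the reactant end of the path and -0.63 e on O4 at the transition state.

That leaves the height of the climb, and for that we state how we count: barriers are counted from the complex of the two partners; unless something else is named they are given in electronic energy, in the gas phase, at ωB97M-V/def2-TZVP//B3LYP-D3(BJ)/def2-SVP. The product minimum is placed by a reaction energy in electronic energy between the minima at the two ends of the path at ωB97M-V/def2-TZVP//B3LYP-D3(BJ)/def2-SVP in the gas phase that comes to 6.3 kcal/mol. For the saddle point itself the computation yields a barrier in electronic energy above the complex of the two partners at ωB97M-V/def2-TZVP//B3LYP-D3(BJ)/def2-SVP in the gas phase that comes to 58.4 kcal/mol. Set against that number, the blind forecast of 42.0 kcal/mol for the barrier in electronic energy above the complex of the two partners at ωB97M-V/def2-TZVP//B3LYP-D3(BJ)/def2-SVP in the gas phase came out 16.4 kcal/mol too low.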